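`C[C:9](=[O:4])[N:3](C)[SiH2:2]C1CCC1`

Take the reactant as a bench chemist would draw it. The silicon Si2 carries two hydrogens and a cyclobutyl group, and it sits on the amide nitrogen N3. That nitrogen also bears a methyl group and is joined to the carbonyl carbon C9, which holds a second methyl group and the oxygen O4. The reaction as drawn is `C[C:9](=[O:4])[N:3](C)[SiH2:2]C1CCC1>>C/[C:9]([O:4][SiH2:2]C1CCC1)=[N:3]\C`. As drawn, from left to right, this step is a 1,3-shift of a silyl group from nitrogen to oxygen. Si2-O4 forms and Si2-N3 breaks. In the drawing, N3-C9 rises to a double bond and C9-O4 drops to a single bond.

From these structures the forecaster pictured one migration of Si2 from N3 to O4. The forecaster reasoned that silicon would readily expand its coordination, so that Si2 could bridge N3 and O4 at once. The forecaster reasoned that Si2-N3 would be fairly weak and that Si2-O4 would be strong. The forecaster judged that the height of the barrier would depend on how far Si2-N3 would have to stretch. The forecaster reasoned that Si2-N3 would change before Si2-O4 since O4 would have to swing in and the carbonyl would have to lose its double-bond character. The forecaster concluded that the transition state would be central and that the path would run in one stage.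

Now to the calculation. The setting, unless another is named: electronic energy, B3LYP-D3(BJ)/def2-SVP, the gas phase, with a barrier measured from the minimum at the reactant end of the path. The bond orders are of Wiberg's kind, in the IAO basis.

On the computed path, look at Si2 and its two partners, O4 and N3: the point at 2% of the stretch of the path in which the bonds change has an electronic energy at B3LYP-D3(BJ)/def2-SVP in the gas phase of 3.8 kcal/mol above the minimum at the reactant end of the path, with 2.47 Å for Si2-O4 (bond order 0.11), 1.81 Å for Si2-N3 (0.75).

Where does the transition state lie? The transition state comes at 48% of the stretch of the path in which the bonds change.

How high is the barrier? The calculation gives a barrier that comes to 11.5 kcal/mol above the minimum at the reactant end of the path, in electronic energy at ωB97M-V/def2-TZVP//B3LYP-D3(BJ)/def2-SVP in the gas phase. The path itself has a barrier that comes to 13.5 kcal/mol above the minimum at the reactant end of the path, in electronic energy at B3LYP-D3(BJ)/def2-SVP in the gas phase. The blind forecast of 23.0 kcal/mol for the barrier in electronic energy above the minimum at the reactant end of the path at B3LYP-D3(BJ)/def2-SVP in the gas phase turned out 9.5 kcal/mol too high.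

Do the two silicon bonds change together or one after the other? Si2-O4 has made half of its change by 42% of the stretch of the path in which the bonds change, and Si2-N3 has made half of its change by 52% of that stretch. The blind forecast that Si2-N3 would change before Si2-O4 along the path has the numbers leaning against it: they put Si2-O4 ahead, though not by enough on every measure for a firm call.

The position of the transition state comes next: the blind forecast that the transition state would be central holds: judged by how far the bond changes have come at the transition state, 52% on average (under 40% early, over 60% late), the transition state is central; the per cent of the stretch says where it lies on the way, which is another measure. The blind forecast that the path would run in one stage holds: along the path the bonds change in one stage.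

Now look again at O4 and N3 around Si2: the point at 75% of the stretch of the path in which the bonds change has an electronic energy at B3LYP-D3(BJ)/def2-SVP in the gas phase of 10.4 kcal/mol above the minimum at the reactant end of the path, with 1.79 Å for Si2-O4 (bond order 0.63), 2.31 Å for Si2-N3 (0.24).

From the point at 75% of that stretch the energy has 6.1 kcal/mol yet to fall to the minimum at the product end of the path. The step has a reaction energy of 4.3 kcal/mol between the minima at the two ends of the path, in electronic energy at B3LYP-D3(BJ)/def2-SVP in the gas phase.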